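Bonds to keep track of in `c1cc(/[CH:9]=[CH:6]\[CH2:8][SiH3:1])ccn1>>c1cc([C@@H:9]([SiH3:1])[CH:6]=[CH2:8])ccn1`: Si1-C9 has to form and Si1-C8 has to break. As drawn, from left to right, this step is a 1,3-silyl shift of an allylsilane. Reading the drawing: in the reactant the silyl group is bonded to the methylene carbon C8, C8 is bonded to C6, C6 is double-bonded to C9, and C9 is bonded to the ring carbon opposite the nitrogen. In the product the silicon is bonded to C9, which also carries a hydrogen and the ring, while C6 and C8 make up a terminal vinyl group. So the double bond has to move as well: C6-C9 drops to a single bond and C8-C6 rises to a double bond. The ring is drawn alike on both sides. Silicon goes from one end of the three-carbon chain to the other.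

Open questions for later me. How high is the saddle point of this shift? What energy separates the product from the reactant? And how far does each barrier value differ from one level to the next?

The saddle point and the minima on both sides were optimised at B3LYP-D3(BJ)/def2-SVP in gas phase. Every other level here is a single point on those geometries. The level is B3LYP-D3(BJ)/def2-SVP in the gas phase, the energies are given in electronic energy and a barrier is counted from the reactant at its lowest located minimum, unless something else is named. For the silyl shift the calculation finds a 47.8 kcal/mol barrier at B3LYP-D3(BJ)/def2-SVP in the gas phase, in electronic energy, above the reactant at its lowest located minimum. The whole step, from one end to the other, comes with a reaction energy of 4.8 kcal/mol at B3LYP-D3(BJ)/def2-SVP in the gas phase, in electronic energy, between the reactant and the product, each at its lowest located minimum. Those two are my reference numbers for each shift below.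

Now the single points, one functional and then one basis set at a time. The first of them gives a 49.0 kcal/mol barrier at B3LYP/6-31G(d)//B3LYP-D3(BJ)/def2-SVP in the gas phase, in electronic energy, above the reactant at its lowest located minimum. For the whole step it has a reaction energy of 5.6 kcal/mol at B3LYP/6-31G(d)//B3LYP-D3(BJ)/def2-SVP in the gas phase, in electronic energy, between the reactant and the product, each at its lowest located minimum. From B3LYP-D3(BJ)/def2-SVP to B3LYP/6-31G(d)//B3LYP-D3(BJ)/def2-SVP the barrier, counted from the reactant at its lowest located minimum, rises by 1.2 kcal/mol; both barriers are in electronic energy in the gas phase.

The next single point keeps that basis set and changes the functional. Here the saddle point stands at a 47.8 kcal/mol barrier at M06-2X/6-31G(d)//B3LYP-D3(BJ)/def2-SVP in the gas phase, in electronic energy, above the reactant at its lowest located minimum. The step itself carries a reaction energy of 4.0 kcal/mol at M06-2X/6-31G(d)//B3LYP-D3(BJ)/def2-SVP in the gas phase, in electronic energy, between the reactant and the product, each at its lowest located minimum. From B3LYP-D3(BJ)/def2-SVP to M06-2X/6-31G(d)//B3LYP-D3(BJ)/def2-SVP the barrier, counted from the reactant at its lowest located minimum, moves by 0.0 kcal/mol: the two values count as about the same; both barriers are in electronic energy in the gas phase.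

The last single point keeps that functional and changes the basis set. The silyl shift now has a 45.7 kcal/mol barrier at M06-2X/def2-TZVP//B3LYP-D3(BJ)/def2-SVP in the gas phase, in electronic energy, above the reactant at its lowest located minimum. Between the two ends of the step stands a reaction energy of 3.5 kcal/mol at M06-2X/def2-TZVP//B3LYP-D3(BJ)/def2-SVP in the gas phase, in electronic energy, between the reactant and the product, each at its lowest located minimum. From B3LYP-D3(BJ)/def2-SVP to M06-2X/def2-TZVP//B3LYP-D3(BJ)/def2-SVP the barrier, counted from the reactant at its lowest located minimum, falls by 2.1 kcal/mol; both barriers are in electronic energy in the gas phase.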